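`N[CH:8]1[O:1][CH2:7][CH:9]1O`

Reading the drawing first: C8 carries an amino group and C9, right next to it, a hydroxyl group, with one hydrogen on each of these two carbons. C7 is a bare methylene bonded to C9, and O1 bridges C7 and C8, closing a saturated four-membered ring with one oxygen in it. The step to work through is `N[CH:8]1[O:1][CH2:7][CH:9]1O>>N/[CH:8]=[CH:9]\O.[O:1]=[CH2:7]`. The class of this step gathers steps that start from one molecule, drawn from two public data sets and recomputed alike, in each of which, as here, a carbon-carbon bond breaks, a carbon-oxygen bond breaks, a carbon-carbon single bond becomes a double bond and a carbon-oxygen single bond becomes a double bond. Of a structure only the changing bonds, and which of them have an atom in common, decide on membership; 9 non-hydrogen atoms is the largest member's size. The reactant is one neutral molecule, and two neutral molecules come out. C9-C7 breaks and C8-O1 breaks; these are opposite edges of the ring, leaving a two-atom fragment C8-C9 and a two-atom fragment C7-O1. Within those fragments, C8-C9 rises to a double bond and C7-O1 rises to a double bond. At the saddle point the reacting atoms form a ring of four atoms. What is new on one side is `N/[CH:8]=[CH:9]\O`, an alkene whose double bond bears the amino group on C8 and the hydroxyl group on C9, drawn cis to each other. On the other side stands `[CH2:7]=[O:1]`, formaldehyde, with O1 as its carbonyl oxygen on C7. Barriers from the minimum at the reactant end of the path, in electronic energy, in the gas phase, on geometries optimised at B3LYP-D3(BJ)/def2-SVP. From M06-2X/def2-TZVP to ωB97M-V/def2-TZVP this step's barrier goes from 41.6 kcal/mol to 41.4 kcal/mol: by -0.2 kcal/mol. Of its class 99 steps are computed alike: for them that move has a median of -0.9 kcal/mol, and eight of ten lie between -1.5 kcal/mol and +0.7 kcal/mol: this step lies inside that span. The class moves by -0.9 kcal/mol in the median, by less than its allowance; on a single step the median may help or not; for a next step of this class computed alike, add the class's median to its barrier at M06-2X/def2-TZVP and allow 1.6 kcal/mol either way for the barrier at ωB97M-V/def2-TZVP: in the class itself that held for eight of ten or more of the steps. Left as it stands, this step's 41.6 kcal/mol at M06-2X/def2-TZVP lies 0.2 kcal/mol from its barrier at ωB97M-V/def2-TZVP; once the median is added the distance is 0.7 kcal/mol (the sum: 40.7 kcal/mol): within the allowance; here the barrier at M06-2X/def2-TZVP taken as it is lies nearer than the sum. This step is itself among the 99 steps counted.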